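Start with the drawing, and trust nothing beyond it: `O=[N+]([O-])c1ccc(/[C:6]([CH:1]=[CH2:11])=[CH:4]/[CH:9]=[CH:5]\[CH3:7])cc1>>O=[N+]([O-])c1ccc([C:6](=[CH:1]/[CH3:11])/[CH:4]=[CH:9]\[CH:5]=[CH2:7])cc1`. C7 is a methyl carbon on C5, and it carries H7. C11 is a methylene end on C1. The nitrophenyl group sits on C6, which stands between C1 and C4 in the chain. H7-C7 breaks and H7-C11 forms. C7-C5 rises to a double bond, C5-C9 drops to a single bond, C9-C4 rises to a double bond, C4-C6 drops to a single bond, C6-C1 rises to a double bond and C1-C11 drops to a single bond.

As drawn, from left to right, this step is a [1,7]-sigmatropic hydrogen shift.

What should the height of this step be? The forecaster pictured the triene coiling into a helix, with H7 bridging C7 and C11. The forecaster reasoned that no charge would build up. It expected the nitrophenyl group on C6 to polarize the triene slightly, with only a minor lowering of the barrier. The forecaster judged that the cis alkene bearing the methyl group would hide little conformational penalty. And what of the two ends of the step? The forecaster reasoned that the pattern of substitution and conjugation would be essentially preserved. It expected a step close to thermoneutral, with a small preference for the product.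

These claims need numbers, and a number needs terms. To fix them, unless something else is named, an energy here is an electronic energy at ωB97M-V/def2-TZVP on geometries from B3LYP-D3(BJ)/def2-SVP in the gas phase, and a barrier is counted from the reactant at its lowest located minimum. For the saddle point, the calculation finds a barrier in electronic energy above the reactant at its lowest located minimum at ωB97M-V/def2-TZVP//B3LYP-D3(BJ)/def2-SVP in the gas phase that comes to 27.7 kcal/mol. The blind forecast of 23.0 kcal/mol for the barrier in electronic energy above the reactant at its lowest located minimum at ωB97M-V/def2-TZVP//B3LYP-D3(BJ)/def2-SVP in the gas phase lies 4.7 kcal/mol under the calculated value.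

Is bare electronic energy the right quantity to ask about? Zero-point energy is the vibrational energy that a molecule keeps even in its lowest vibrational state. With that term, the step shows a barrier in electronic energy with zero-point energy above the reactant at its lowest located minimum at ωB97M-V/def2-TZVP//B3LYP-D3(BJ)/def2-SVP in the gas phase that comes to 25.4 kcal/mol. Next comes a barrier in enthalpy above the reactant at its lowest located minimum at ωB97M-V/def2-TZVP//B3LYP-D3(BJ)/def2-SVP in the gas phase that comes to 24.3 kcal/mol. What does free energy say? The harmonic treatment brings a barrier in free energy (harmonic, 1 atm) above the reactant at its lowest located minimum at ωB97M-V/def2-TZVP//B3LYP-D3(BJ)/def2-SVP in the gas phase that comes to 27.3 kcal/mol. Going from electronic energy to free energy (harmonic, 1 atm) at B3LYP-D3(BJ)/def2-SVP in the gas phase moves the barrier, counted from the reactant at its lowest located minimum, by 0.4 kcal/mol, which counts as about the same. With the low modes treated apart, the figure is a barrier in free energy (low modes after Grimme, 1 atm) above the reactant at its lowest located minimum at ωB97M-V/def2-TZVP//B3LYP-D3(BJ)/def2-SVP in the gas phase that comes to 26.8 kcal/mol. And the standard state? Here the calculation has a barrier in free energy (low modes after Grimme, 1 M) above the reactant at its lowest located minimum at ωB97M-V/def2-TZVP//B3LYP-D3(BJ)/def2-SVP in the gas phase that comes to 26.8 kcal/mol.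

One question remains: where does the count start? So far every figure has started from the reactant at its lowest located minimum. The path has a reactant end of its own, and from there the step shows a barrier in electronic energy above the minimum at the reactant end of the path at ωB97M-V/def2-TZVP//B3LYP-D3(BJ)/def2-SVP in the gas phase that comes to 23.9 kcal/mol. At this level, the gap between these starting points shows a larger conformational penalty than the forecaster expected.

Where does the step lead? The path closes with a reaction energy of -0.1 kcal/mol in electronic energy between the minima at the two ends of the path at ωB97M-V/def2-TZVP//B3LYP-D3(BJ)/def2-SVP in the gas phase. The calculation also holds a reaction energy of -0.5 kcal/mol in electronic energy between the minima at the two ends of the path at B3LYP-D3(BJ)/def2-SVP in the gas phase. The two sides stand at a reaction energy of 0.7 kcal/mol in electronic energy between the separate, relaxed molecules of the two sides at ωB97M-V/def2-TZVP//B3LYP-D3(BJ)/def2-SVP in the gas phase. The blind forecast of -1.0 kcal/mol for the reaction energy in electronic energy between the separate, relaxed molecules of the two sides at ωB97M-V/def2-TZVP//B3LYP-D3(BJ)/def2-SVP in the gas phase lies 1.7 kcal/mol under the calculated value and counts as a hit.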